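Bonds to make and break in `CS[C:3](=[S:2])[O:4][CH2:5][CH2:9]c1ncco1>>CS[C:3]([SH:2])=[O:4].c1coc([CH:9]=[CH2:5])n1`: H9-S2 has to form, while H9-C9 and C5-O4 have to break. The step drawn here, read from left to right, is a Chugaev elimination.

The reactant, `CS[C:3](=[S:2])[O:4][CH2:5][CH2:9]c1ncco1`, is a xanthate ester. C3 carries the methylthio sulfur, a double bond to S2 and a single bond to O4. O4 leads on to the methylene carbon C5, and C5 is joined to C9, a second methylene carbon. H9 is one of the two hydrogens on C9, and the remaining bond of C9 goes to an oxazole. That oxazole is a five-membered ring, and C9 is attached at the ring carbon lying between the ring nitrogen and the ring oxygen. The methylthio group and the oxazole ring carry no bond that changes in this step.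

One molecule goes in and two come out. H9 moves from C9 to the thione sulfur S2, and C5-O4 breaks, which separates the carbon chain from the oxygen. C9-C5 rises to a double bond and O4-C3 rises to a double bond, while C3-S2 drops to a single bond. At the saddle point the reacting atoms S2, C3, O4, C5, C9 and H9 form a ring of six atoms.

One product, `[CH2:5]=[CH:9]c1ncco1`, has a new vinyl group on the oxazole, made up of C9 and C5. The other, `CS[C:3](=[O:4])[SH:2]`, has a new carbonyl at C3 with O4, and S2 now bears the former H9 as a thiol.

On geometries from B3LYP-D3(BJ)/def2-SVP throughout: electronic energies in the gas phase, with barriers from the reactant at its lowest located minimum. This step's barrier reads 45.8 kcal/mol at M06-2X/def2-TZVP and 44.3 kcal/mol at ωB97M-V/def2-TZVP, a move by -1.5 kcal/mol. Its class, 94 steps computed alike, has a median of -1.6 kcal/mol for that change, with eight of ten from -2.0 kcal/mol to -1.1 kcal/mol: this step lies inside that span. Add the class's median to a barrier at M06-2X/def2-TZVP: in eight of ten or more of these steps the sum lay within 0.5 kcal/mol of the barrier at ωB97M-V/def2-TZVP; on a next step of the class allow for as much. On this step itself 45.8 kcal/mol with the median added gives 44.2 kcal/mol, 0.1 kcal/mol from the 44.3 kcal/mol at ωB97M-V/def2-TZVP: within that allowance; with nothing added the two barriers lie 1.5 kcal/mol apart; this step is one of the 94 steps counted.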